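I start from the drawing: `CC/[CH:3]=[CH:6]/[CH:8]=[CH:7]\[CH:9]=[C:2]=O>>CC[C@H:3]1[CH:6]=[CH:8][CH:7]=[CH:9][C:2]1=O`. C3 carries the ethyl group and one hydrogen. C2 carries the oxygen and is bonded to C9. The open chain from C3 to C2 has six carbons, and those two carbons stand at its ends. The step drawn here, read from left to right, is a six-electron ring closure of a dienylketene to a cyclohexa-2,4-dienone. C2-C3 is the new bond. C2-C9 drops to a single bond, C9-C7 rises to a double bond, and C7-C8 drops to a single bond. C8-C6 rises to a double bond, and C6-C3 drops to a single bond. The ring of the product, as drawn, has six atoms.

Now the questions. How high is the climb to the saddle point? Which number do I call the barrier? What happens to that number when the thermal terms enter? From where is it counted? I fix the convention before I quote anything. The level is ωB97M-V/def2-TZVP//B3LYP-D3(BJ)/def2-SVP in the gas phase and the energies are given in electronic energy, unless something else is named; a barrier is counted from the reactant at its lowest located minimum. My reference figure, as computed, is a 12.7 kcal/mol barrier in electronic energy above the reactant at its lowest located minimum at ωB97M-V/def2-TZVP//B3LYP-D3(BJ)/def2-SVP in the gas phase.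

I walk through the kinds of energy one at a time. Zero-point energy goes on, and the calculation arrives at a 12.6 kcal/mol barrier in electronic energy with zero-point energy above the reactant at its lowest located minimum at ωB97M-V/def2-TZVP//B3LYP-D3(BJ)/def2-SVP in the gas phase. Enthalpy is my next stop, and there I have an 11.8 kcal/mol barrier in enthalpy above the reactant at its lowest located minimum at ωB97M-V/def2-TZVP//B3LYP-D3(BJ)/def2-SVP in the gas phase.

The free energy of activation is the free-energy difference between the saddle point and the starting minimum, the quantity that enters a rate expression. The harmonic treatment gives a 14.2 kcal/mol barrier in free energy (harmonic, 1 atm) above the reactant at its lowest located minimum at ωB97M-V/def2-TZVP//B3LYP-D3(BJ)/def2-SVP in the gas phase. I check that move on its own. Going from electronic energy to free energy (harmonic, 1 atm) at B3LYP-D3(BJ)/def2-SVP in the gas phase raises the barrier, counted from the reactant at its lowest located minimum, by 1.6 kcal/mol. Treating the low modes separately, I reach a 13.9 kcal/mol barrier in free energy (low modes after Grimme, 1 atm) above the reactant at its lowest located minimum at ωB97M-V/def2-TZVP//B3LYP-D3(BJ)/def2-SVP in the gas phase.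

The standard state is my last switch. The harmonic treatment now has a 14.2 kcal/mol barrier in free energy (harmonic, 1 M) above the reactant at its lowest located minimum at ωB97M-V/def2-TZVP//B3LYP-D3(BJ)/def2-SVP in the gas phase. The low-mode treatment has a 13.9 kcal/mol barrier in free energy (low modes after Grimme, 1 M) above the reactant at its lowest located minimum at ωB97M-V/def2-TZVP//B3LYP-D3(BJ)/def2-SVP in the gas phase.

Now the zero of the count. Every barrier so far starts at the reactant at its lowest located minimum. The reactant end of the path is a minimum of its own. The calculation counts from there as well, and that gives a 9.4 kcal/mol barrier in electronic energy above the minimum at the reactant end of the path at ωB97M-V/def2-TZVP//B3LYP-D3(BJ)/def2-SVP in the gas phase.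

Where does the step lead? The step has a reaction energy in electronic energy between the minima at the two ends of the path at ωB97M-V/def2-TZVP//B3LYP-D3(BJ)/def2-SVP in the gas phase that comes to -27.3 kcal/mol. The ring closure shows a reaction energy in electronic energy between the minima at the two ends of the path at B3LYP-D3(BJ)/def2-SVP in the gas phase that comes to -26.8 kcal/mol.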